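Student: In `FC(F)(F)[C:9](C(F)(F)F)=[O+:5][O-:8].C1CC1C[OH:1]>>FC(F)(F)[C:9](C(F)(F)F)([O:5][OH:8])[O:1]CC1CC1`, which bonds have to be made and which broken?

Tutor: Two bonds have to be made and one broken. C9-O1 forms, O8-H1 forms, and O1-H1 breaks. Keep those three labels in view.

Now read the left side atom by atom. In `FC(F)(F)[C:9](C(F)(F)F)=[O+:5][O-:8]`, C9 carries two trifluoromethyl groups and is double-bonded to O5. O5 bears the formal positive charge and is joined to O8, which bears the formal negative charge. On this side O8 has no hydrogen. In `C1CC1C[OH:1]`, O1 carries H1 on one side and a methylene group on the other, and that methylene group is joined to a ring. The ring has three carbon atoms.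

On the right, in `FC(F)(F)[C:9](C(F)(F)F)([O:5][OH:8])[O:1]CC1CC1`, C9 has four single bonds: one to each trifluoromethyl group, one to O1 and one to O5. C9-O5 drops to a single bond. O5 stays joined to O8, and O8 now carries the former H1. So H1 ends on O8, and the oxygen of the alcohol ends on C9. The two trifluoromethyl groups, the methylene group and the ring appear on both sides as they are.

As drawn, from left to right, this step is an addition of the O-H bond of a single water or alcohol molecule across a carbonyl oxide, computed in the gas phase.

To follow the path, two conventions come in. What follows is electronic energy at B3LYP-D3(BJ)/def2-SVP in the gas phase, with each barrier counted from the complex of the two partners, wherever nothing else is named. The bond orders are of Wiberg's kind, in the IAO basis and the charges are IAO charges. The path has a single stage.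

Look at C9-O1, O8-H1 and O1-H1 near the reactant end of the path. 3% of the way along the stretch of the path in which the bonds change, the electronic energy at B3LYP-D3(BJ)/def2-SVP in the gas phase lies 1.1 kcal/mol above the complex of the two partners; C9-O1 measures 2.30 Å (bond order 0.13), O8-H1 measures 2.01 Å (0.06), O1-H1 measures 0.98 Å (0.80).

Student: And where does the transition state lie?

Tutor: The transition state lies at 37% of the stretch of the path in which the bonds change.

Student: How high is the climb to it?

Tutor: The calculation has a 2.5 kcal/mol barrier above the complex of the two partners, in electronic energy at B3LYP-D3(BJ)/def2-SVP in the gas phase. Beside it stands a 2.4 kcal/mol barrier above the complex of the two partners, in electronic energy at ωB97M-V/def2-TZVP//B3LYP-D3(BJ)/def2-SVP in the gas phase.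

Student: How far have the three bonds changed at that point?

Tutor: The three forming and breaking bonds have made 23% of their change in bond order at the transition state, on average: by that measure (under 40% early, over 60% late) it is early; where it lies on the way, in per cent of the stretch, is another measure.

Now read C9-O1, O8-H1 and O1-H1 once again. 50% of the way along the stretch of the path in which the bonds change, the electronic energy at B3LYP-D3(BJ)/def2-SVP in the gas phase lies 1.2 kcal/mol above the complex of the two partners; C9-O1 measures 1.88 Å (bond order 0.49), O8-H1 measures 1.39 Å (0.35), O1-H1 measures 1.14 Å (0.53). At 50% of that stretch the path is not yet at its end: the energy there lies 49.4 kcal/mol above the minimum at the product end of the path. The step carries a reaction energy of -48.2 kcal/mol between the minima at the two ends of the path, in electronic energy at B3LYP-D3(BJ)/def2-SVP in the gas phase.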